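`CC(=O)[CH:6]=[N+:9]=[N-:7].CCS[CH:3]=[CH2:5]`

Student: How much does the barrier of this step differ from one level of theory to another?

Tutor: Let us begin with the ring of atoms in which the bonds change, the ring of five atoms C6, N9, N7, C5 and C3 that the reacting atoms form at the saddle point of this reaction as drawn: `CC(=O)[CH:6]=[N+:9]=[N-:7].CCS[CH:3]=[CH2:5]>>CCS[C@H:3]1[C@@H:6](C(C)=O)[N:9]=[N:7][CH2:5]1`. As drawn, from left to right, this step is a 1,3-dipolar cycloaddition of a diazo compound to an alkene.

Read the left side atom by atom. C6 carries a hydrogen and the acetyl group and is joined to N9, and N9 is joined to the end nitrogen N7. In the other molecule, C3 carries the sulfur with its ethyl group, and C3 is double-bonded to the methylene end C5. On the right side, C6 is bonded to C3 and N7 is bonded to C5, so two bonds form, C6-C3 and N7-C5. C6-N9 drops to a single bond, and C3-C5 drops to a single bond. The drawn product is a ring of five atoms with a double bond between the two nitrogens.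

The saddle point and the minima on both sides were optimised at B3LYP-D3(BJ)/def2-SVP. Every other level in this answer is a single point on those geometries. At each level two questions are open: how high is the barrier, and what is the reaction energy? A third comes with every new level: how far does its barrier lie from the barrier at the geometry's own level?

Here the level is B3LYP-D3(BJ)/def2-SVP in the gas phase, energies are told in electronic energy and a barrier is measured from the separated molecules, save where something else is named. With that convention, the calculation assigns the step a 14.5 kcal/mol barrier at B3LYP-D3(BJ)/def2-SVP in the gas phase, in electronic energy, above the separated molecules. Beside it stands a -25.5 kcal/mol reaction energy at B3LYP-D3(BJ)/def2-SVP in the gas phase, in electronic energy, between the separate, relaxed molecules of the two sides.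

Now the basis set changes while the functional of the geometry stays: what do we get at B3LYP-D3(BJ)/def2-TZVP? Here we find an 18.7 kcal/mol barrier at B3LYP-D3(BJ)/def2-TZVP//B3LYP-D3(BJ)/def2-SVP in the gas phase, in electronic energy, above the separated molecules, and with it a -19.3 kcal/mol reaction energy at B3LYP-D3(BJ)/def2-TZVP//B3LYP-D3(BJ)/def2-SVP in the gas phase, in electronic energy, between the separate, relaxed molecules of the two sides. In electronic energy in the gas phase, the change from B3LYP-D3(BJ)/def2-SVP to B3LYP-D3(BJ)/def2-TZVP//B3LYP-D3(BJ)/def2-SVP raises the barrier, counted from the separated molecules, by 4.2 kcal/mol.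

Next comes a second functional, taken through three basis sets. What does ωB97X-D/def2-SVP say, with the basis set of the geometry's own level? Its single point brings an 18.4 kcal/mol barrier at ωB97X-D/def2-SVP//B3LYP-D3(BJ)/def2-SVP in the gas phase, in electronic energy, above the separated molecules, and also a -32.5 kcal/mol reaction energy at ωB97X-D/def2-SVP//B3LYP-D3(BJ)/def2-SVP in the gas phase, in electronic energy, between the separate, relaxed molecules of the two sides. In electronic energy in the gas phase, the change from B3LYP-D3(BJ)/def2-SVP to ωB97X-D/def2-SVP//B3LYP-D3(BJ)/def2-SVP raises the barrier, counted from the separated molecules, by 3.9 kcal/mol.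

And with the basis set we met a moment ago? That single point brings a 22.7 kcal/mol barrier at ωB97X-D/def2-TZVP//B3LYP-D3(BJ)/def2-SVP in the gas phase, in electronic energy, above the separated molecules, alongside a -26.7 kcal/mol reaction energy at ωB97X-D/def2-TZVP//B3LYP-D3(BJ)/def2-SVP in the gas phase, in electronic energy, between the separate, relaxed molecules of the two sides. In electronic energy in the gas phase, the change from B3LYP-D3(BJ)/def2-SVP to ωB97X-D/def2-TZVP//B3LYP-D3(BJ)/def2-SVP raises the barrier, counted from the separated molecules, by 8.2 kcal/mol.

The third basis set for this functional is a new one. There the step has a 20.0 kcal/mol barrier at ωB97X-D/6-311+G(d,p)//B3LYP-D3(BJ)/def2-SVP in the gas phase, in electronic energy, above the separated molecules, paired with a -30.2 kcal/mol reaction energy at ωB97X-D/6-311+G(d,p)//B3LYP-D3(BJ)/def2-SVP in the gas phase, in electronic energy, between the separate, relaxed molecules of the two sides. In electronic energy in the gas phase, the change from B3LYP-D3(BJ)/def2-SVP to ωB97X-D/6-311+G(d,p)//B3LYP-D3(BJ)/def2-SVP raises the barrier, counted from the separated molecules, by 5.5 kcal/mol.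

One level remains, with a third functional and a basis set of its own. What are its numbers? The calculation arrives at a 17.3 kcal/mol barrier at M06-2X/6-31G(d)//B3LYP-D3(BJ)/def2-SVP in the gas phase, in electronic energy, above the separated molecules, next to a -33.7 kcal/mol reaction energy at M06-2X/6-31G(d)//B3LYP-D3(BJ)/def2-SVP in the gas phase, in electronic energy, between the separate, relaxed molecules of the two sides. In electronic energy in the gas phase, the change from B3LYP-D3(BJ)/def2-SVP to M06-2X/6-31G(d)//B3LYP-D3(BJ)/def2-SVP raises the barrier, counted from the separated molecules, by 2.8 kcal/mol.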